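Which bonds change in `O=c1o[cH:3][cH:2][cH:1][c:4]1C(F)(F)F.c1coc([C:5]#[CH:7])n1>>O=C1O[C@@H:3]2[CH:2]=[CH:1][C@@:4]1(C(F)(F)F)[C:5](c1ncco1)=[CH:7]2`, and what barrier do two calculations on one set of geometries give for this step? The step drawn here, read from left to right, is a Diels-Alder reaction of a 2-pyrone with an alkyne.

In the pyrone `O=c1o[cH:3][cH:2][cH:1][c:4]1C(F)(F)F`, C4 bears the trifluoromethyl group and stands next to the ring carbonyl carbon, while C3 bears a hydrogen and stands next to the ring oxygen. C1 and C2, each with one hydrogen, link C4 to C3, and these four carbons complete a six-membered ring with the carbonyl carbon and the ring oxygen. Written with localised bonds, C4-C1 and C2-C3 are double bonds and C1-C2 is a single bond. The alkyne `c1coc([C:5]#[CH:7])n1` is terminal: C7 bears a hydrogen, and C5 bears an oxazole ring, attached through the ring carbon that lies between its oxygen and its nitrogen. C5-C7 is the triple bond.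

Two bonds form. C4-C5 joins the pyrone carbon with the trifluoromethyl group to the alkyne carbon with the oxazole ring, and C3-C7 joins the pyrone carbon next to the ring oxygen to the terminal alkyne carbon. C4-C1 drops to a single bond, C2-C3 drops to a single bond, C1-C2 rises to a double bond, and C5-C7 drops to a double bond.

The product `O=C1O[C@@H:3]2[CH:2]=[CH:1][C@@:4]1(C(F)(F)F)[C:5](c1ncco1)=[CH:7]2` is bicyclic: a new six-membered ring runs through C3, C2, C1, C4, C5 and C7, and the carbonyl carbon and ring oxygen now form a bridge between C4 and C3. C4 now bears the trifluoromethyl group, the carbonyl carbon, C1 and C5; C3 bears a hydrogen, the ring oxygen, C2 and C7.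

Gas phase, electronic energies, barriers from the separated molecules; the geometries come from B3LYP-D3(BJ)/def2-SVP. -0.1 kcal/mol: by so much this step's barrier moves from M06-2X/def2-TZVP, 24.5 kcal/mol, to ωB97M-V/def2-TZVP, 24.4 kcal/mol. Among the 163 steps of its class computed alike the median move is -0.5 kcal/mol; between -1.0 kcal/mol and -0.1 kcal/mol lie eight of ten: this step lies at the upper edge of that span. Between M06-2X/def2-TZVP and ωB97M-V/def2-TZVP the class's median move is small, -0.5 kcal/mol: on a next step of this class computed alike it is the allowance that counts: 0.5 kcal/mol around the barrier at M06-2X/def2-TZVP with the median added, as in eight of ten or more of these steps. For this step too the sum came within the allowance: 24.0 kcal/mol, 0.4 kcal/mol from its barrier at ωB97M-V/def2-TZVP; without the median added the miss is 0.1 kcal/mol; this step is one of the 163 steps counted.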